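`[Cl:9][C:1][Cl:8].CC(C)(C(F)(F)F)[C:6]#[CH:3]>>CC(C)(C(F)(F)F)[C:6]1=[CH:3][C:1]1([Cl:9])[Cl:8]`

`[Cl:9][C:1][Cl:8].CCCC(C)(C)[C:6]#[CH:3]>>CCCC(C)(C)[C:6]1=[CH:3][C:1]1([Cl:9])[Cl:8]`

Taken from left to right as drawn, the one reaction is an addition of a singlet carbene to an alkyne (a cyclopropene forms) and so is the other.

The single change between the two reactions is one group: the trifluoromethyl member carries a trifluoromethyl group at the place where the propyl member carries a propyl group. On the left-hand side of each reaction stand two molecules. One is the carbene, whose divalent carbon C1 bears the chlorine atoms Cl8 and Cl9. The other is a terminal alkyne with the triple bond C3-C6: C3 carries a hydrogen atom, and C6 is joined to a quaternary carbon that bears two methyl groups and the changed group. On the right-hand side of each reaction stands one molecule, a cyclopropene with a three-membered ring. The ring atoms are C1, C3 and C6. The new bonds in both members are C1-C3 and C1-C6, and C1 is now the ring carbon that bears both chlorine atoms. C3-C6, a triple bond on the left-hand side, is a double bond on the right-hand side. No bond between two atoms is gone. On each side the changed group sits on the quaternary carbon, the neighbour of C6, with that one carbon between the group and C6.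

One definition serves both members: right-hand side less left-hand side, taken between the separate, relaxed molecules of the two sides; the structures of reactants and products were optimised once, at B3LYP-D3(BJ)/def2-SVP, and their harmonic frequencies come from that level too; the level B3LYP-D3(BJ)/def2-SVP and the gas phase are common to the four reaction energies; lower means more negative or less positive, and a lower member is named only where the two differ by more than 1.0 kcal/mol; free energy is meant at 298.15 K, with each molecule as an ideal gas at 1 atm; two molecules end as one in both reactions: translation and rotation are given up for vibration, a loss of entropy that the free energy counts and the electronic energy does not.

Taken in electronic energy, the reaction energy is -74.4 kcal/mol in the trifluoromethyl member's case and -75.6 kcal/mol in the propyl member's; the difference comes to 1.2 kcal/mol, and the lower value belongs to the propyl member.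

In free energy, -59.0 kcal/mol is computed as the reaction energy of the trifluoromethyl member, -59.5 kcal/mol as that of the propyl member; with a difference of 0.5 kcal/mol no lower member is named.

The difference, the propyl member's reaction energy less the trifluoromethyl member's, is what a formal exchange would cost or give: the propyl member's reaction forwards together with the trifluoromethyl member's backwards.

The trifluoromethyl member's reaction energy shifts by +15.4 kcal/mol between electronic energy and free energy; the propyl member's shifts by +16.1 kcal/mol; the difference was -1.2 kcal/mol and becomes -0.5 kcal/mol: a change of 0.7 kcal/mol.

The count for this class covers 177 pairs built from 135 reactions: 0.5 kcal/mol is the median size of a difference's change, 15.8 kcal/mol that of a reaction energy's shift; in eight pairs out of ten the change is 1.0 kcal/mol or less; a lower member is named in electronic energy in 79 pairs; in free energy that member stays lower in 53, gives way in none, and the call is too close in 26; this pair was itself counted.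

For one more pair from the class, carry the difference in electronic energy over unchanged; eight times out of ten the difference in free energy lies within 1.0 kcal/mol of that; the ranking is kept in 53 of 79 ranked pairs; for a single reaction energy the median shift is 15.8 kcal/mol, two times the difference's 0.5 kcal/mol or more; the 1.0 kcal/mol reflects how the differences scatter, not how accurate the harmonic treatment is.

Held against that rule, this pair's difference changes by 0.7 kcal/mol, within the rule's 1.0 kcal/mol; the ranking that can be given in electronic energy, with the propyl member lower, is too close to call in free energy.

How often such an estimate holds was counted on some computed cases of the class; for further cases it may hold less often.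

B3LYP-D3(BJ)/def2-SVP puts the electronic reaction energies too low: on the same geometries ωB97M-V/def2-TZVP gives -68.4 kcal/mol for the trifluoromethyl member and -69.2 kcal/mol for the propyl member.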